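`C/[N:9]=[CH:4]/[CH-:7][N+:6]#[C:8]C1CCC1`

Which bonds have to be made and broken among N9, C4, C7, N6 and C8 in `C/[N:9]=[CH:4]/[CH-:7][N+:6]#[C:8]C1CCC1>>C[n:9]1[cH:4][cH:7][n:6][c:8]1C1CCC1`? As drawn, from left to right, this step is a ring closure of a C-imidoyl nitrile ylide to an imidazole. The reactant is an open chain of five atoms, running N9, C4, C7, N6, C8. N9 carries a methyl group and is double-bonded to C4. C4 carries one hydrogen and is single-bonded to C7. C7 also carries one hydrogen, holds the formal negative charge and is single-bonded to N6. N6 holds the formal positive charge and is triple-bonded to C8. C8 stands at the end of the chain and carries a cyclobutyl group, a four-membered carbon ring joined through one of its carbons. The two ends of the chain, N9 and C8, are the atoms to be joined. The one new bond is C8-N9, and no bond between these five atoms is broken outright. C4-N9 drops to a single bond. C7-C4 rises to a double bond. C8-N6 drops to a double bond. The product, `C[n:9]1[cH:4][cH:7][n:6][c:8]1C1CCC1`, has a new five-membered ring closed by C8-N9 and carries no formal charges, with N9 bearing the methyl group and C8 the cyclobutyl group.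

B3LYP-D3(BJ)/def2-SVP for energies, geometries and harmonic frequencies alike, an ideal gas at 298.15 K and 1 atm; in this class one molecule passes through the saddle point, and barriers count from the reactant at its lowest located minimum. A free energy of activation holds more than the electronic barrier: the changes in zero-point energy and thermal enthalpy, and the entropy change times minus the temperature. On this step a correction of +0.4 kcal/mol links the electronic barrier, 2.1 kcal/mol, to the barrier in free energy, 2.5 kcal/mol. +1.3 kcal/mol is the entropy term by itself: translation and nearly all rotation of the single molecule carry through to the saddle point unchanged. Counted over 77 of the class's steps, the correction has a median of +0.6 kcal/mol; the middle four fifths reach from +0.1 kcal/mol to +1.2 kcal/mol; the step told here lies inside that range. To estimate a further step of this class, add 0.6 kcal/mol to its electronic barrier and expect to be within 0.6 kcal/mol, as for at least four in five counted steps. Here: 2.1 kcal/mol plus 0.6 kcal/mol makes 2.7 kcal/mol, against 2.5 kcal/mol computed: 0.2 kcal/mol apart, inside the margin.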